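`C[C:7]#[N+:3][CH-:2][C:5](C#N)=[C:9](C)[CH3:8]>>C/[CH:7]=[N:3]/[CH:2]=[C:5](/C#N)[C:9](C)=[CH2:8]`

`CCC[C:5]([CH-:2][N+:3]#[C:7]C)=[C:9](C)[CH3:8]>>CCC/[C:5](=[CH:2]/[N:3]=[CH:7]/C)[C:9](C)=[CH2:8]`

Each of the two reactions drawn here, read from left to right, is a [1,6] shift of hydrogen from a methyl group, cis to the dipole on the far carbon of the vinyl group, to the nitrile carbon of a C-vinyl nitrile ylide, giving a 2-azatriene.

The substituent on C5 is a cyano group in the cyano member and a propyl group in the propyl member; nothing else differs between the two structures. Each reactant is an open-chain nitrile ylide. C7 carries a methyl group and is triply bonded to N3, which bears the formal positive charge. C2, a carbon with one hydrogen, bears the formal negative charge and is joined to N3 and C5. C5 is doubly bonded to C9, and C9 carries two methyl groups, one of them built on C8, with H8 among its hydrogens. In both reactions H8 migrates: the H8-C8 bond breaks and the H8-C7 bond forms. In the same step C8-C9 rises to a double bond, C5-C2 rises to a double bond, C7-N3 drops to a double bond, and C9-C5 drops to a single bond. The varied group stands on C5, an atom that keeps its three neighbours and takes part in neither the breaking nor the forming bond. C5 lies two bonds from C8 and three bonds from C7. Each product is a neutral open-chain azatriene, its chain running from C7 through N3, C2, C5 and C9 to the methylene carbon C8.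

The two barriers have the same kind of zero: the reactant at its lowest located minimum; no lower barrier is named where the two lie within 1.0 kcal/mol; both media use one set of geometries, optimised in the gas phase; the kind of energy and the level stay the same throughout: electronic energy, at B3LYP-D3(BJ)/def2-SVP.

In the gas phase, the cyano member has a barrier of 12.1 kcal/mol and the propyl member one of 13.1 kcal/mol; at 1.0 kcal/mol apart the two are too close to call.

In a conductor-like polarizable continuum model of acetonitrile one finds a barrier of 12.2 kcal/mol for the cyano member and of 14.1 kcal/mol for the propyl member, a gap of 1.9 kcal/mol with the cyano member as the lower.

The barriers move by +0.1 kcal/mol for the cyano member and by +1.0 kcal/mol for the propyl member between the gas phase and the conductor-like model of acetonitrile; the gap between the two, counted as the propyl member's barrier less the cyano member's, changes from +1.0 kcal/mol to +1.9 kcal/mol, by 0.9 kcal/mol.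

Across 123 counted pairs of 113 reactions in this class, the same change of medium moves a barrier by 1.1 kcal/mol in the median and a pair's gap by 0.2 kcal/mol, sizes without sign; eight of ten gaps move by 0.6 kcal/mol or less; of the 40 pairs with a called gap in the gas phase the order is the same in the conductor-like model of acetonitrile for 33, the other way round for none and too close to call for 7; this pair is among those counted.

Where a further pair of the class comes in, the estimate of the gap in the conductor-like model of acetonitrile is the gap in the gas phase, to within 0.6 kcal/mol in eight cases of ten; the barriers themselves move at least twice as far: 1.1 kcal/mol in the median against 0.2 kcal/mol; none of these numbers says how accurate the continuum model is.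

This pair's own move of the gap, 0.9 kcal/mol, lies beyond the 0.6 kcal/mol that covers eight cases of ten; in the gas phase the two are too close to call; in the conductor-like model of acetonitrile the cyano member has the lower barrier.

How often such an estimate holds was counted on some computed cases of the class; for further cases it may hold less often.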